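`[H][H].[O:8]=[NH+:9][O-:5]`

Five atoms make up the ring in which the bonds change at the saddle point: Ha, Hb, O5, N9 and O8. The hydrogen molecule `[H][H]` lies across the two oxygen ends of `[O:8]=[NH+:9][O-:5]`, and N9 closes the ring between them.

What has to happen in this ring? The drawn structures answer it. O8-Ha forms and O5-Hb forms, while Ha-Hb breaks. The bond N9-O8 drops to a single bond. The product is `[OH:8][NH:9][OH:5]`, with a hydroxyl group on each side of N9, which keeps its own hydrogen throughout. The formal charges on N9 and O5 are gone in the product.

How high is the saddle point above the two molecules? A convention is needed to state that: energies are given in electronic energy at B3LYP-D3(BJ)/def2-SVP in the gas phase, unless something else is named, and a barrier is counted from the separated molecules. The geometries of the saddle point and of the minima on both sides come from that same level, and for the step the calculation finds a barrier of 46.6 kcal/mol in electronic energy above the separated molecules at B3LYP-D3(BJ)/def2-SVP in the gas phase.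

What do the other levels give as single points on these structures? One of them returns a barrier of 50.7 kcal/mol in electronic energy above the separated molecules at M06-2X/def2-TZVP//B3LYP-D3(BJ)/def2-SVP in the gas phase. How does that stand against the geometry's own level? As for the shift, going from B3LYP-D3(BJ)/def2-SVP to M06-2X/def2-TZVP//B3LYP-D3(BJ)/def2-SVP, in electronic energy in the gas phase, raises the barrier, counted from the separated molecules, by 4.1 kcal/mol.

And the remaining level? Here the result is a barrier of 49.3 kcal/mol in electronic energy above the separated molecules at ωB97M-V/def2-TZVP//B3LYP-D3(BJ)/def2-SVP in the gas phase. As before the shift is taken against the level of the geometries: going from B3LYP-D3(BJ)/def2-SVP to ωB97M-V/def2-TZVP//B3LYP-D3(BJ)/def2-SVP, in electronic energy in the gas phase, raises the barrier, counted from the separated molecules, by 2.7 kcal/mol.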